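The first thought on seeing `[H]/N=[C:5](\N)[CH2:4][C:8](N)=[O:9]>>[H]/N=[C:5](\N)[O:9][C:8](N)=[CH2:4]` would be of a carbon on the move: C5 should leave the methylene carbon C4 and attach to the carbonyl oxygen O9. As drawn, C4 is joined to C5 and to C8. C5 carries two nitrogens, one of them by a double bond, and C8 carries one nitrogen and O9. In the product O9 is joined to both C5 and C8, and C4 is a methylene end doubly bonded to C8. So C5-C4 breaks and C5-O9 forms, C8-O9 drops to a single bond, and C8-C4 rises to a double bond. The reacting atoms C5, C4, C8 and O9 form a ring of four atoms at the transition state.

The forecaster reasoned that a concerted shift across four centres would be unfavourable in its geometry and its orbitals. It reasoned that the migrating carbon would have to bridge two atoms separated by only one atom. The forecaster argued that no acid, base or solvent would be present to relay a proton or open a stepwise path. It expected a barrier above those of ordinary bond rotations or proton transfers. The substituents should change this only slightly. The forecaster argued that the two nitrogens on C5 could stabilise some positive character at the migrating centre. That should favour a somewhat ionic transition state with long partial bonds. The forecaster reasoned that donation from the amide nitrogen on C8 would make O9 more nucleophilic. New bonding to O9 should begin more easily on that account. Converting a carbonyl into a carbon-carbon double bond should still cost energy, so the product should lie above the reactant. The transition state should then sit on the product side, and the forecaster judged it late. The forecaster pictured C5-C4 largely broken there and C5-O9 still incompletely formed.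

As a footing for the energies, unless something else is named, an energy here is an electronic energy at ωB97M-V/def2-TZVP on geometries from B3LYP-D3(BJ)/def2-SVP in the gas phase, and a barrier is counted from the minimum at the reactant end of the path. Across the whole step the calculation gives a 27.9 kcal/mol reaction energy in electronic energy between the minima at the two ends of the path at ωB97M-V/def2-TZVP//B3LYP-D3(BJ)/def2-SVP in the gas phase. The climb comes out as a barrier in electronic energy above the minimum at the reactant end of the path at ωB97M-V/def2-TZVP//B3LYP-D3(BJ)/def2-SVP in the gas phase that comes to 82.7 kcal/mol. The blind forecast of 62.0 kcal/mol for the barrier in electronic energy above the minimum at the reactant end of the path at ωB97M-V/def2-TZVP//B3LYP-D3(BJ)/def2-SVP in the gas phase came out 20.7 kcal/mol too low. For the shape of the profile, the path runs in one stage.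

The carbon-carbon bond to be cleaved comes next. The optimised structures have a C5-C4 distance of 1.52 Å at the reactant end of the path and a C5-C4 distance of 2.09 Å at the transition state. The forecast of 2.15 Å for C5-C4 came out 0.06 Å too long, which counts as a hit. The new contact to oxygen is the other distance to read. Here the geometries give a C5-O9 distance of 1.35 Å at the product end of the path and a C5-O9 distance of 1.75 Å at the transition state. The forecast of 1.95 Å for C5-O9 came out 0.20 Å too long.

Electron distribution is the remaining question. The bond orders are of Wiberg's kind, in the IAO basis and the charges are IAO charges, at B3LYP-D3(BJ)/def2-SVP. The path opens with C5 with a charge of 0.27 e at the reactant end of the path, C4 with a charge of -0.31 e and O9 with a charge of -0.50 e. The saddle point carries C5 with a charge of 0.40 e at the transition state, C4 with a charge of -0.51 e and O9 with a charge of -0.42 e. The bonds in play at C5 appear there as C5-O9 with a bond order of 0.48 and C5-C4 with a bond order of 0.40. Those at C8 appear as C8-C4 with a bond order of 1.18 and C8-O9 with a bond order of 1.33. C5-O9 stands at 46% of its change in bond order, and C5-C4 stands at 60% of its change in bond order. On average the two forming and breaking bonds stand at 53% of their change in bond order, with a synchronicity of 0.88 at the transition state. As for the look of the saddle point, the blind forecast that the transition state would be late does not hold: this is a central transition state.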